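The structures as drawn: `C[Se@@:6](=[O:2])[CH:5]1CC(C(F)F)(C(F)F)[CH2:9]1>>C[Se:6][OH:2].FC(F)C1(C(F)F)C[CH:5]=[CH:9]1`. The step drawn here, read from left to right, is a selenoxide syn elimination. Se6 carries a methyl group, the doubly bonded oxygen O2 and the ring carbon C5, and C5 is one member of a four-membered carbon ring. C5 bears one hydrogen. Its ring neighbour C9 is a methylene carbon, with H9 as one of its two hydrogens. Also bonded to C9 is the ring carbon with two difluoromethyl groups, and a second methylene carbon, the fourth ring member, links that carbon to C5. Now the bond changes. H9 passes from C9 to O2: the H9-C9 bond breaks and the H9-O2 bond forms. C5-Se6 breaks. C9-C5 rises to a double bond, and Se6-O2 drops to a single bond. One product, `C[Se:6][OH:2]`, holds O2 and H9 as a hydroxyl group on selenium; the other, `FC(F)C1(C(F)F)[CH:9]=[CH:5]C1`, is a cyclobutene. At the saddle point the reacting atoms H9, O2, Se6, C5 and C9 form a ring of five atoms. All barriers rest on electronic energies from B3LYP-D3(BJ)/def2-SVP; a solvent model enters by single points alone, on the geometries optimised in the gas phase; the zero of every barrier is the reactant at its lowest located minimum. This step's barrier is 25.1 kcal/mol in a conductor-like polarizable continuum model of acetonitrile and 24.5 kcal/mol in the SMD (solvation model based on density) continuum model of acetonitrile: a change of -0.6 kcal/mol. Among the steps counted for the class, 148 in all, the barrier shifts by a median of -0.4 kcal/mol, in eight of ten steps by -0.7 kcal/mol to -0.1 kcal/mol; this step, itself not counted, lies within that span. As for a further step of this class, take 0.4 kcal/mol off the value in the conductor-like model of acetonitrile, and the result estimates that step's barrier in the SMD model of acetonitrile, plus or minus 0.3 kcal/mol (so far does the span reach from its median); what the margin covers is the shift's spread among the counted steps, not a model's error; with 0.3 kcal/mol of margin on 0.4 kcal/mol, eight cases of ten share the sign of the shift, while its size runs from -0.7 kcal/mol to -0.1 kcal/mol: which way is settled, how far is not. This step's barrier by the rule is 25.1 kcal/mol less 0.4 kcal/mol, which is 24.7 kcal/mol, and the calculation in the SMD model of acetonitrile has 24.5 kcal/mol, a distance of 0.2 kcal/mol, inside the margin; the barrier in the conductor-like model of acetonitrile, left as it is, lies 0.6 kcal/mol from the value computed in the SMD model of acetonitrile. On the same geometries the more reliable ωB97M-V/def2-TZVP puts this step's gas-phase barrier 8.0 kcal/mol higher than B3LYP-D3(BJ)/def2-SVP does.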